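What sits on or next to the reacting atoms in `C[N+:4](C)([O-:8])[CH2:2][C:9]#[C:3]c1ccccc1Cl>>C[N:4](C)[O:8][C:3](c1ccccc1Cl)=[C:9]=[CH2:2]`? As drawn, from left to right, this step is a [2,3] shift of propargylamine N-oxides to O-allenyl hydroxylamines.

N4 bears the formal positive charge and carries two methyl groups, the formally negative O8 and the methylene carbon C2. C2 is joined to C9, and a triple bond links C9 to C3. C3 carries an aryl ring with a chlorine ortho to the point of attachment.

Which bonds change, and between which atoms? C3-O8 forms, on the alkyne carbon that bears the aryl ring. C2-N4 breaks, and C2 stands as a terminal methylene carbon in the product. C9-C2 rises to a double bond. C3-C9, a triple bond in the reactant, is a double bond in the product.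

What does the product hold at these atoms? In it, N4 and O8 carry no formal charge. O8 links N4 to C3, which carries the aryl ring, and C3, C9 and C2 form an allene with C9 at its centre.

No structure was relaxed in a solvent model: each such model acts on the gas-phase geometries as they are; every barrier is taken from the reactant at its lowest located minimum; every barrier here is an electronic energy at B3LYP-D3(BJ)/def2-SVP. This step's barrier stands at 18.9 kcal/mol in a conductor-like polarizable continuum model of acetonitrile and at 17.1 kcal/mol in the SMD (solvation model based on density) continuum model of acetonitrile: a change of -1.8 kcal/mol. Across the 36 steps counted in this class, the shift of the barrier has -1.1 kcal/mol as its median and -1.7 kcal/mol to -0.8 kcal/mol as the span of eight in ten; this step, itself counted, lies below that span. Turning to a further step of this class, to get the barrier in the SMD model of acetonitrile, take 1.1 kcal/mol off the one in the conductor-like model of acetonitrile; the margin on that is 0.6 kcal/mol, the farthest that the span runs from its median; the margin tells how well the one model's barrier can stand in for the other's, nothing on either model's accuracy; at 0.6 kcal/mol the margin is over half of the median's 1.1 kcal/mol: the rule says which way the barrier shifts rather than how far. Carried out on this step, the rule gives 18.9 kcal/mol less 1.1 kcal/mol, that is 17.8 kcal/mol, beside 17.1 kcal/mol computed in the SMD model of acetonitrile, so that 0.7 kcal/mol lies between the two, outside the margin; the barrier in the conductor-like model of acetonitrile, left as it is, lies 1.8 kcal/mol from the value computed in the SMD model of acetonitrile. On the same geometries the more reliable ωB97M-V/def2-TZVP puts this step's gas-phase barrier 9.9 kcal/mol higher than B3LYP-D3(BJ)/def2-SVP does.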